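The groups at the reacting atoms can be read from the drawn reaction, `CC(=O)OCc1cc[c:1](-[c:9]2[n:6][o:7][c:4](=O)[o:8]2)cc1>>CC(=O)OCc1cc[c:1]([N:6]=[C:9]=[O:8])cc1.O=[C:4]=[O:7]`. The reactant `CC(=O)OCc1cc[c:1](-[c:9]2[n:6][o:7][c:4](=O)[o:8]2)cc1` is a benzene ring with two substituents in para positions: a five-membered heterocycle and an acetoxymethyl group. The heterocycle holds two carbons, one nitrogen and two oxygens, and one of its carbons is a carbonyl carbon. C1 is the benzene carbon that bears the heterocycle, and the two ring carbons next to C1 each carry a hydrogen. C9 is the heterocycle carbon attached to C1, and its two ring neighbours are N6 and O8. N6 has C9 and O7 as its neighbours and bears no substituent. O7 links N6 to C4. C4 is the carbonyl carbon of the heterocycle: it carries an unlabelled exocyclic oxygen and is bonded to O7 and O8. O8 closes the heterocycle by linking C4 to C9. The acetoxymethyl group stands on the benzene carbon para to C1, where a methylene group joins the ring to the oxygen of the acetate ester. None of its atoms carries a label, and it appears unchanged in the product `CC(=O)OCc1ccc(N=C=O)cc1`.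

As drawn, from left to right, this step is a loss of carbon dioxide from a dioxazolone to an isocyanate (the Lossen type).

The account of the step starts at C1, which changes its partner. C1-N6 forms, and this is the one new bond of the step. C1-C9 breaks, so the aryl group passes from carbon to nitrogen. Two bonds of the heterocycle are lost as well: N6-O7 breaks and C4-O8 breaks. These two cuts divide the heterocycle into two fragments. One fragment holds C9, N6 and O8. In it, C9-O8 rises to a double bond, and C9 then stands between N6 and O8 in the isocyanate, with N6 bonded to C1. The other fragment holds C4, O7 and the exocyclic oxygen. In it, O7-C4 rises to a double bond, and this fragment leaves as carbon dioxide, `O=C=O`. All of these changes belong to the same step.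

Counted from the minimum at the reactant end of the path, the energies are electronic, at B3LYP-D3(BJ)/def2-SVP in the gas phase; how far a bond has come is measured by the share made of its change in Wiberg bond order from end to end of the path. 42.3 kcal/mol up to the saddle point, -45.8 kcal/mol from end to end of the path. The saddle point in numbers: C1-N6 2.14 Å (bond order 0.17), C1-C9 1.53 Å (bond order 0.84), N6-O7 1.94 Å (bond order 0.35) and C4-O8 2.10 Å (bond order 0.22). On the mean the four forming and breaking bonds have come 45% of their way at the saddle point; the 65 steps of its class computed alike show a median of 45%, eight of ten between 44% and 46%: this step lies at that median. Up to a reaction energy of -46.0 kcal/mol, their median, these steps make up the more downhill half, with saddle points at a median of 45%; the other half at 46%: within a point of each other: in this class the two halves do not part; this step is of the less downhill half. Its class beside two others computed alike, in the order of their median reaction energies; each gives that median and the median of how far the bonds have come at the saddle points: this step's own class, 65 steps: -46.0 kcal/mol, 45%; 97 steps of the kind a transfer of two hydrogens from an amine borane to a carbonyl group: -15.3 kcal/mol, 38%; 49 steps of the kind a loss of carbon monoxide from a pyrrole-2,3-dione to an imidoylketene: +39.7 kcal/mol, 75%. A next step of this step's class has one point to allow for around the class's median: eight of ten or more of its steps keep within that. At the more reliable ωB97M-V/def2-TZVP the median reaction energy for the loss of carbon monoxide from a pyrrole-2,3-dione to an imidoylketene would be about +31 kcal/mol in place of +39.7 kcal/mol.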